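`FC(F)(F)[C:6](/[CH:2]=[CH:9]\[CH:8]=[CH2:3])=[CH2:5]`

Let us walk through a ring closure, and you can start with the bonds. One bond has to be made: C3-C5 forms, joining the two methylene ends of an open chain. Nothing is broken outright. Along the chain, C3-C8 drops to a single bond, C9-C2 drops to a single bond and C6-C5 drops to a single bond. In between, C8-C9 rises to a double bond and C2-C6 rises to a double bond. Follow it once on a drawn example: `FC(F)(F)[C:6](/[CH:2]=[CH:9]\[CH:8]=[CH2:3])=[CH2:5]>>FC(F)(F)[C:6]1=[CH:2][CH:9]=[CH:8][CH2:3][CH2:5]1`. The chain runs C3, C8, C9, C2, C6, C5, and the product is a six-membered ring with two double bonds next to each other and two methylene groups side by side.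

What changes from member to member? Only the group on C6. You have four cases: the trifluoromethyl member `[CH2:3]=[CH:8]/[CH:9]=[CH:2]\[C:6](=[CH2:5])C(F)(F)F`, the phenyl member `[CH2:3]=[CH:8]/[CH:9]=[CH:2]\[C:6](=[CH2:5])c1ccccc1`, the methyl member `[CH2:3]=[CH:8]/[CH:9]=[CH:2]\[C:6](=[CH2:5])C` and the chloro member `[CH2:3]=[CH:8]/[CH:9]=[CH:2]\[C:6](=[CH2:5])Cl`. Where does C6 sit relative to the new bond? It is the direct neighbour of C5, one of the two atoms that close the ring, and it keeps its group all the way into the product, where it is one end of the diene unit. You can sort the four by the atom that is attached to C6. In three of them that atom is a carbon: a carbon bearing three fluorines, a carbon of a benzene ring, a carbon bearing three hydrogens. In the chloro member it is a halogen atom. Everything else in the chain is drawn the same in all four.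

How high is the climb in each case? Before any energy, the convention: the level is ωB97M-V/def2-TZVP//B3LYP-D3(BJ)/def2-SVP in the gas phase and the energies are given in electronic energy, unless something else is named; a barrier is counted from the reactant at its lowest located minimum. For the four ring closures the calculation gives, in rising order of the barrier in electronic energy above the reactant at its lowest located minimum at ωB97M-V/def2-TZVP//B3LYP-D3(BJ)/def2-SVP in the gas phase: the trifluoromethyl member, 25.5 kcal/mol; the chloro member, 26.9 kcal/mol, and the phenyl member, 27.1 kcal/mol, about the same; the methyl member, 29.0 kcal/mol. Across the four members that leaves a range of 3.5 kcal/mol between the lowest and the highest value of the barrier in electronic energy above the reactant at its lowest located minimum at ωB97M-V/def2-TZVP//B3LYP-D3(BJ)/def2-SVP in the gas phase in the series.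

Does the saddle point itself look different from member to member? Take the new bond as your probe. The optimised structures show C3-C5 measuring 2.26 Å at the transition state of the trifluoromethyl member, C3-C5 measuring 2.27 Å at the transition state of the phenyl member and C3-C5 measuring 2.27 Å at the transition state of the methyl member. In the remaining case you find C3-C5 measuring 2.28 Å at the transition state of the chloro member. How far has that bond come, counted in bond order? One word on the measure: bond orders are Wiberg bond orders in the IAO basis, at B3LYP-D3(BJ)/def2-SVP. By that measure, C3-C5 has made 41% of its change in bond order at the transition state of the trifluoromethyl member, and C3-C5 has made 41% of its change in bond order at the transition state of the phenyl member. Likewise, C3-C5 has made 41% of its change in bond order at the transition state of the methyl member, and C3-C5 has made 41% of its change in bond order at the transition state of the chloro member. As for the place of the saddle point along the path, the transition state is central in all four members.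

Now turn from the saddle point to the two sides of the equation, open chain and closed ring. What does each member give back on closing? Computed for all four, in rising order of the reaction energy in electronic energy between the separate, relaxed molecules of the two sides at ωB97M-V/def2-TZVP//B3LYP-D3(BJ)/def2-SVP in the gas phase: the trifluoromethyl member, -25.9 kcal/mol; the chloro member, -24.0 kcal/mol; the methyl member, -22.7 kcal/mol, and the phenyl member, -22.6 kcal/mol, about the same. Does the reaction energy go along with the barrier here? Among the four members, in every pair that differs in both, the lower barrier in electronic energy above the reactant at its lowest located minimum at ωB97M-V/def2-TZVP//B3LYP-D3(BJ)/def2-SVP in the gas phase goes with the lower reaction energy between the separate, relaxed molecules of the two sides; in one further pair the barrier differs though the reaction energy does not.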